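Groups at the reacting atoms, read off `COC1=[CH:7][C@:2]2(CO)[N:4]=[N:5][C@H:1]1[N:3]=[N:6]2>>COc1[cH:1][n:5][n:4][c:2](CO)[cH:7]1.[N:3]#[N:6]`: C2 is a bridgehead carrying a hydroxymethyl group, C1 is the other bridgehead with one hydrogen, and the ring carbon next to C1 carries a methoxy group and is double-bonded to C7, which has one hydrogen and is bonded to C2. As drawn, from left to right, this step is a retro-Diels-Alder loss of dinitrogen from the bicyclic adduct of an azine and an alkyne. Note the skeleton: three two-atom bridges span C1 and C2, namely N3 with N6, N4 with N5, and C7 with the methoxy-bearing carbon. Both nitrogen bridges are drawn with a nitrogen-nitrogen double bond. Two bonds break, C2-N6 and N3-C1, one at each bridgehead, and that cuts the N3 and N6 bridge out of the skeleton. Those two atoms come off as dinitrogen, with N6-N3 drawn as a triple bond. New in the other product: one flat-drawn six-membered pyridazine ring, its two nitrogens N4 and N5 adjacent. C2-N4, C2-C7 and C1-N5 gain double-bond character, and N5-N4 loses some of its double-bond character. C1 now bears its hydrogen as a ring carbon next to N5, and C2 bears the hydroxymethyl group as a ring carbon next to N4. One level throughout, B3LYP-D3(BJ)/def2-SVP, geometries and harmonic frequencies included; 298.15 K, an ideal gas at 1 atm; in this class one molecule passes through the saddle point; each barrier is taken from the reactant at its lowest located minimum. A Gibbs free energy of activation adds to the electronic barrier the changes in zero-point energy, thermal enthalpy and, times minus the temperature, entropy. This step shows 1.2 kcal/mol as electronic barrier and 0.4 kcal/mol in free energy, hence a correction of -0.8 kcal/mol. The median of the corrections over 53 counted steps of this class is -0.8 kcal/mol; between -1.0 kcal/mol and -0.7 kcal/mol lie four of five; the step told here lies inside that range. The class's lesson for a further step: electronic barrier less 0.8 kcal/mol for the barrier in free energy; a margin of 0.2 kcal/mol covered at least four in five counted steps. For this step the median correction gives 0.4 kcal/mol, the computed barrier 0.4 kcal/mol: a gap of 0.0 kcal/mol, inside the margin.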